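`C[Si](C)(C)C[C@@H:3]1[CH:9]=[CH:4][CH2:6][O:2][S@:7]1=O>>C[Si](C)(C)C/[CH:3]=[CH:9]/[CH:4]=[CH2:6].O=[S:7]=[O:2]`

`CC(=O)c1ccc([C@H:3]2[CH:9]=[CH:4][CH2:6][O:2][S@@:7]2=O)cc1>>CC(=O)c1ccc(/[CH:3]=[CH:9]/[CH:4]=[CH2:6])cc1.O=[S:7]=[O:2]`

The two reactions shown share their class: either one, taken from left to right as drawn, is a retro-hetero-Diels-Alder loss of sulfur dioxide from a sultine to a diene.

The (trimethylsilyl)methyl member and the 4-acetylphenyl member start from the same six-membered ring, the sultine, with C3, C9, C4, C6, O2 and S7 in that order around it and S7 bonded back to C3. This one molecule stands on the left-hand side of each reaction. C9-C4 is its ring double bond, and S7 also carries an oxygen outside the ring. Two molecules stand on the right-hand side of each reaction: an open-chain diene and sulfur dioxide.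

The same bonds change in both reactions. C3-S7 and C6-O2 break, and the ring is open. C9-C4 drops to a single bond. C3-C9 rises to a double bond, C4-C6 rises to a double bond, and O2-S7 rises to a double bond. C3, C9, C4 and C6 make up the chain of the diene, with C6 as its methylene end. S7 holds O2 and the other oxygen in sulfur dioxide.

The one group that differs sits on C3, an atom whose bonds change, and it stays there on the right-hand side, at the end of the diene opposite C6. In the (trimethylsilyl)methyl member a methylene carbon is bonded to C3, and the silicon with its three methyl groups is bonded to that methylene carbon. In the 4-acetylphenyl member a benzene ring is bonded to C3 through one ring carbon, and the acetyl group stands across the ring from that carbon.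

Only the medium changes; the reaction energies stay electronic and at B3LYP-D3(BJ)/def2-SVP; the structures of reactants and products were optimised once, in the gas phase, and both media use them; lower means further towards the negative; at 1.0 kcal/mol or less apart, two reaction energies are too close to call; for both members the reaction energy is taken between the separate, relaxed molecules of the two sides, right-hand side less left-hand side.

In the gas phase the (trimethylsilyl)methyl member shows a reaction energy of 13.3 kcal/mol, the 4-acetylphenyl member one of 10.9 kcal/mol: a difference of 2.4 kcal/mol, and the 4-acetylphenyl member lies lower.

The reaction energies in a conductor-like polarizable continuum model of toluene are 13.6 kcal/mol (the (trimethylsilyl)methyl member) and 10.9 kcal/mol (the 4-acetylphenyl member); the difference comes to 2.7 kcal/mol, and the lower value belongs to the 4-acetylphenyl member.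

The difference, the 4-acetylphenyl member's reaction energy less the (trimethylsilyl)methyl member's, is itself a reaction energy: that of a formal exchange, the 4-acetylphenyl member's reaction run forwards and the (trimethylsilyl)methyl member's run backwards.

Between the gas phase and the conductor-like model of toluene the shifts in reaction energy are +0.3 kcal/mol for the (trimethylsilyl)methyl member, 0.0 kcal/mol for the 4-acetylphenyl member; that takes the difference from -2.4 kcal/mol to -2.7 kcal/mol: a change of 0.3 kcal/mol.

Within the class (240 counted pairs from 221 reactions), one reaction energy shifts by 0.3 kcal/mol and a pair's difference by 0.2 kcal/mol (median sizes); in eight pairs out of ten the difference changes by 0.4 kcal/mol at most; a lower member can be named in the gas phase in 132 pairs: in the conductor-like model of toluene the same member is lower in 125, the other in none, and the call is too close in 7; that count includes this pair.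

On a further pair from this class, take the difference as it stands in the gas phase and use that value in the conductor-like model of toluene: eight pairs out of ten stay within 0.4 kcal/mol; the ranking is kept in 125 of 132 ranked pairs; one reaction energy alone shifts by 0.3 kcal/mol in the median, more than the 0.2 kcal/mol of a difference but short of double; agreement between the two settings is counted; the accuracy of the continuum model is a separate matter.

Carried over unchanged, this pair's difference would be off by 0.3 kcal/mol, within the 0.4 kcal/mol allowed; in the gas phase as in the conductor-like model of toluene, the lower reaction energy belongs to the 4-acetylphenyl member.

How often such an estimate holds was counted on some computed cases of the class; for further cases it may hold less often.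

Oxidised sulfur needs a larger basis than def2-SVP. B3LYP-D3(BJ)/def2-SVP puts the gas-phase reaction energies too high: on the same geometries ωB97M-V/def2-TZVP gives +6.3 kcal/mol for the (trimethylsilyl)methyl member and +6.0 kcal/mol for the 4-acetylphenyl member. By those values the two reaction energies are too close to rank. In toluene, by the same solvent shifts as above, they become +6.6 kcal/mol for the (trimethylsilyl)methyl member and +6.0 kcal/mol for the 4-acetylphenyl member, so there the two reaction energies are too close to rank.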